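`[C:3](=O)(Nc1ccc(Cl)c(F)c1)[C@@H:5]1[CH2:1][N:7](S(=O)(CC)=O)[CH2:6][CH2:4][CH2:2]1`

The ring atoms C6-C4-C2-C5-C1-N7 are what moves here, and your question was what it costs them to leave the chair. Here is the molecule: `[C:3](=O)(Nc1ccc(Cl)c(F)c1)[C@@H:5]1[CH2:1][N:7](S(=O)(CC)=O)[CH2:6][CH2:4][CH2:2]1`. Read around the piperidine ring: N7 carries the ethylsulfonyl group, C1 sits between N7 and C5, and C5 carries the amide carbon C3, whose amide nitrogen bears a phenyl ring with chlorine and fluorine on it. No bond forms or breaks: this is a piperidine ring leaving its chair. The two minima are a chair and a twist-boat. Energies and coordinates were taken from OrbMol v2 (a neural network potential). C3 on C5 is axial in the starting chair. A chair with an axial group need not be the lower of the ring's two chairs.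

The forecaster saw only the drawing and the motion, and began from an unsubstituted cyclohexane-like ring as the yardstick for both the barrier and the twist-boat. N7 looked nearly flat, its lone pair delocalised toward the sulfonyl group, and the forecaster reasoned that torsions around it cost less than those around a tetrahedral carbon, while mistakenly taking the carbon–nitrogen bonds to be longer and so to soften the ring further; they are in fact shorter than the ring's carbon–carbon bonds. The start also seemed strained, with axial C3 in gauche contact with the axial hydrogen on C4 across the ring, and leaving the chair promised to relieve part of that. Against these savings the forecaster weighed a gas-phase contact, the amide hydrogen leaning toward a sulfonyl oxygen or the carbonyl touching the ring, which stabilised the start and had to be paid back if lost along the path. The twist-boat probably kept a comparable contact, the forecaster judged, as C5 and N7 sat only one carbon apart through C1. The remote aryl ring with its chlorine and fluorine was set aside as mattering little. The forecaster committed to a barrier a little below the carbocyclic value and a twist-boat some way above the start.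

Now for the calculation. Barriers start from the first minimum, as gas-phase electronic energy. Leaving the chair takes a 10.2 kcal/mol barrier. The barrier is that of a single initial conformer. On the barrier the forecaster said 8.5 kcal/mol, which is 1.7 kcal/mol too low. The step ends 5.4 kcal/mol above its start. The guess for end minus start, 4.0 kcal/mol, ended up 1.4 kcal/mol too low. The same profile gives 4.8 kcal/mol for the reverse step. The potential aims to copy ωB97M-V with def2-TZVPD. The geometry can be read along the same path. The total pucker of the ring reads 0.58 Å at the saddle, against 0.56 Å in the chair and 0.77 Å in the twist-boat. The total of the bond angles around N7 moves from about 360° through 358° at the saddle to about 355°. The step ends short of the other chair, which was left out.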